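The forecaster pictured `C/[C:8]([CH3:1])=[C:4](\Oc1ccccc1)[CH:2]=[O:5]>>C[C:8](=[CH2:1])/[C:4](Oc1ccccc1)=[CH:2]\[OH:5]` as one hydrogen bridging two distant atoms. As drawn, from left to right, this step is a [1,5] sigmatropic shift of hydrogen from a methyl group, cis to the carbonyl group, to the oxygen of an enone or enal, giving a dienol.

What can be read off the drawing settles which bonds are involved. C1 is a methyl carbon on C8, and it carries H1. C8 bears a second methyl group and is double-bonded to C4. C4 bears the phenoxy group and also C2, the aldehyde carbon, which is double-bonded to O5. Going across to the drawn product, the H1-C1 bond breaks and the H1-O5 bond forms. C1-C8 rises to a double bond, and C4-C2 rises to a double bond. C8-C4 drops to a single bond, and C2-O5 drops to a single bond.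

Where on the way should the saddle point lie? The forecaster reasoned that turning a carbonyl into an enol would cost energy. The product should lie noticeably above the reactant, and the saddle point should be shifted toward the product side. The carbon-hydrogen bond should be well stretched there, and the oxygen-hydrogen bond should be fairly short already. The forecaster concluded that the transition state would be late.

And how hard should the passage be? The forecaster argued that the framework would have to bend while the hydrogen spans the gap. It reasoned that the weak acidity of a methyl hydrogen would do little to lower the barrier, and that the modest basicity of an aldehyde oxygen would do little as well. The forecaster judged a figure for the barrier from this, along with a distance for each of the two bonds to H1.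

The height comes next. Unless something else is named, an energy here is an electronic energy at ωB97M-V/def2-TZVP on geometries from B3LYP-D3(BJ)/def2-SVP in the gas phase and a barrier is counted from the minimum at the reactant end of the path. For this step the calculation arrives at a barrier of 31.5 kcal/mol in electronic energy above the minimum at the reactant end of the path at ωB97M-V/def2-TZVP//B3LYP-D3(BJ)/def2-SVP in the gas phase. The blind forecast of 37.0 kcal/mol for the barrier in electronic energy above the minimum at the reactant end of the path at ωB97M-V/def2-TZVP//B3LYP-D3(BJ)/def2-SVP in the gas phase lies 5.5 kcal/mol over the calculated value.

What separates the two ends of the path? The computed step carries a reaction energy that comes to 10.6 kcal/mol in electronic energy between the minima at the two ends of the path at ωB97M-V/def2-TZVP//B3LYP-D3(BJ)/def2-SVP in the gas phase.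

What kind of path connects those ends? The path has a single stage. The optimised saddle point has a single imaginary frequency of 1772i cm-1. Of the stretching of the two forming and breaking bonds in the imaginary mode, H1-O5 makes up 53%.

Where does H1 stand at that saddle point? On the carbon side, the path runs from H1-C1 measuring 1.10 Å at the reactant end of the path to H1-C1 measuring 1.41 Å at the transition state. The forecast of 1.40 Å for H1-C1 is 0.01 Å shorter than the calculated value and counts as a hit.

The oxygen side is the next question. The dienol has H1-O5 measuring 0.97 Å at the product end of the path, and the saddle point has H1-O5 measuring 1.24 Å at the transition state. The forecast of 1.24 Å for H1-O5 is exactly the calculated value and counts as a hit.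

How is the electron count shared out at that point? Charges are IAO charges and bond orders are Wiberg bond orders in the IAO basis, at B3LYP-D3(BJ)/def2-SVP. The moving hydrogen carries 0.14 e on H1 at the reactant end of the path and 0.27 e on H1 at the transition state. The carbon it leaves holds -0.40 e on C1 at the reactant end of the path and -0.45 e on C1 at the transition state. The oxygen that receives it holds -0.39 e on O5 at the reactant end of the path and -0.42 e on O5 at the transition state.

What remains is the look of the transition state, bond by bond. The two bonds to the moving hydrogen show a bond order of 0.43 for H1-O5 and a bond order of 0.43 for H1-C1. Along the carbon chain, the new double bonds appear with a bond order of 1.37 for C1-C8 and a bond order of 1.37 for C4-C2. The two old double bonds appear with a bond order of 1.32 for C8-C4 and a bond order of 1.42 for C2-O5. H1-O5 has covered 52% of the way to its product bond order, and H1-C1 has covered 56% of the way to its product bond order. On average the two forming and breaking bonds stand at 54% of their change in bond order, and the structure has a synchronicity of 0.96 at the transition state. The blind forecast that the transition state would be late does not hold: this is a central transition state.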